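A: As drawn, `CCC(=O)[C:7]1=[C:3](C(=O)OC)[C@@H:8]2O[C@H:1]1[CH:5]=[CH:2]2>>CCC(=O)[c:7]1[c:3](C(=O)OC)[cH:8]o[cH:1]1.[CH:2]#[CH:5]` puts a propanoyl group on C7 and a methyl ester on C3, and those two carbons share a ring double bond.

B: What stands next to them?

A: The bridgehead carbons: C1 is bonded to C7, and C8 is bonded to C3. Each bridgehead carries one hydrogen, and a single oxygen links C1 and C8. The other link between the bridgeheads is C5 and C2, a double bond with no substituent beyond one hydrogen on each carbon; C5 is bonded to C1, and C2 is bonded to C8.

B: What is the skeleton as a whole?

A: It is bicyclic: a six-membered carbocycle with an oxygen bridge across it, which makes two five-membered rings containing that oxygen, each holding one of the carbon-carbon double bonds.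

B: And what leaves?

A: The unsubstituted bridge leaves as acetylene. The remaining atoms make up a furan with the ester and the propanoyl group on neighbouring carbons.

B: Which bonds have to go?

A: C8-C2 breaks and C1-C5 breaks. No bond forms between atoms that were separate, and every other change is one of order among atoms already bonded.

B: Which changes of order are those?

A: C5-C2 rises to a triple bond in the acetylene. In the furan, C8-C3 and C7-C1 gain double-bond character, and C3-C7 drops to a single bond. The ester on C3 and the propanoyl group on C7 stay attached, and both carbon-oxygen bonds of the bridge remain in the furan.

B: How high is the pass on the way to those two products?

A: Each number in a solvent rests on single points at the gas-phase geometries, in electronic energy at B3LYP-D3(BJ)/def2-SVP, and is set against the gas phase; the barrier is counted from the minimum at the reactant end of the path; up to 0.5 kcal/mol counts as about the same. The calculation gives this step a barrier of 37.0 kcal/mol in the gas phase.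

B: For acetonitrile, the conductor-like model leaves the barrier unchanged to the tenth of a kcal/mol; SMD raises it by 1.2 kcal/mol: the first counts as about the same as in the gas phase.

A: For toluene, the conductor-like model leaves the barrier unchanged to the tenth of a kcal/mol; SMD raises it by 1.6 kcal/mol: the first counts as about the same as in the gas phase.

B: Between the two solvents in the conductor-like model the barrier differs by 0.0 kcal/mol, which counts as about the same.

A: By charge is meant the IAO charge. The labelled atoms are the bridgehead carbons C1 and C8, the alkene carbons C2 and C5, and the substituted ring carbons C3 and C7; at them C8-C2 and C1-C5 break, C8-C3 and C7-C1 gain double-bond character, C5-C2 rises to a triple bond, and C3-C7 drops to a single bond.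

B: The labelled atoms bear 0.16 e more charge, whatever its sign, at the transition state than at the reactant end of the path. In every 100 steps computed alike whose labelled atoms bear over 0.10 e more charge, signs aside, at the transition state, acetonitrile in the conductor-like model lowers the barrier in 62, raises it in 17 and leaves it about the same in 21: this step belongs to the 21 with about the same barrier; in SMD acetonitrile raises this step's barrier.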